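What sits on the reacting atoms of `COC(=O)[N-:7]/[N+:1](C)=[N:4]/C.FC(F)(F)[C:9]#[CH:3]>>COC(=O)[N:7]1[N:1](C)[N:4](C)[C:9](C(F)(F)F)=[CH:3]1`? You can read that straight off the drawing. As drawn, from left to right, this step is a 1,3-dipolar cycloaddition of an azimine to an alkyne.

Start with the azimine, `C/[N:4]=[N+:1](\C)[N-:7]C(=O)OC`. Its three nitrogens form a chain: N7, N1, N4. What does N7 carry? A methoxycarbonyl group, joined through the carbonyl carbon, and N7 also holds the formal negative charge. The middle atom, N1, carries a methyl group and the formal positive charge. N4, at the other end of the chain, carries a methyl group as well and is drawn with a double bond to N1, while N1-N7 is drawn single.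

Now the alkyne, `[CH:3]#[C:9]C(F)(F)F`. C9 bears the trifluoromethyl group, and C3 bears a hydrogen. Which end of the chain meets which end of the alkyne? Read the labels. N4, the end with the methyl group, bonds to C9, the carbon with the trifluoromethyl group. N7, the end with the methoxycarbonyl group, bonds to C3, the carbon with the hydrogen. Two bonds form, N4-C9 and N7-C3. N4-N1 drops to a single bond. C9-C3, drawn triple in the alkyne, is drawn double in the product.

And what is new in the product? `COC(=O)N1C=C(C(F)(F)F)N(C)N1C` has a five-membered ring of three nitrogens and two carbons, closed by the two new bonds, and the formal charges of the chain are gone.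

Gas phase, electronic energies, barriers from the complex of the two partners; the geometries come from B3LYP-D3(BJ)/def2-SVP. Counted from the separated molecules this step's barrier at B3LYP-D3(BJ)/def2-SVP is 0.7 kcal/mol: the two first bind to a complex 13.6 kcal/mol below them, and it is from that complex that the climb to the saddle point starts; so the barriers here count from it. The depth of the complex is no sharp number here: in a double-zeta basis close partners borrow each other's basis functions, and that lowers both the complex and the transition state by a few kcal/mol against the separated molecules. At B3LYP-D3(BJ)/def2-SVP this step's barrier is 14.3 kcal/mol, at B3LYP-D3(BJ)/def2-TZVP 15.8 kcal/mol: a move by +1.5 kcal/mol. Among the 304 steps of its class computed alike the median move is +2.2 kcal/mol; between +1.6 kcal/mol and +2.8 kcal/mol lie eight of ten: this step lies under the lower end of that span. For a next step of this class computed alike: add the class's median to the barrier at B3LYP-D3(BJ)/def2-SVP and allow for 0.6 kcal/mol: in eight of ten or more of these steps the sum lay that near the barrier at B3LYP-D3(BJ)/def2-TZVP. This step's own sum, 16.5 kcal/mol, misses its barrier at B3LYP-D3(BJ)/def2-TZVP by 0.7 kcal/mol: more than the allowance; with nothing added the two barriers lie 1.5 kcal/mol apart; this step is itself among the 304 steps counted.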